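Student: What happens to the atoms in this reaction, and how far apart do the two barrier values quoted for it stand?

Tutor: Start with what sits at the labelled atoms in `C=C[C:5]#[N+:7][O-:3].C/[CH:2]=[N:8]/c1ccc(Cl)cc1>>C=C[C:5]1=[N:7][O:3][C@H:2](C)[N:8]1c1ccc(Cl)cc1`.

As drawn, from left to right, this step is a 1,3-dipolar cycloaddition of a nitrile oxide to an imine.

Take the nitrile oxide, `C=C[C:5]#[N+:7][O-:3]`, on its own. C5 is triple-bonded to N7, and its other neighbour is a vinyl group. N7 carries the formal plus charge. O3 is bonded to N7 alone and carries the formal minus charge. The three atoms C5, N7 and O3 form one unit, and its two ends, C5 and O3, are the atoms that take new bonds. N7 takes none.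

Now the imine, `C/[CH:2]=[N:8]/c1ccc(Cl)cc1`. C2 is double-bonded to N8 and bears a methyl group and a hydrogen. N8 bears a phenyl ring, and on that ring a chlorine stands para to N8.

Two bonds form in this step. C5-N8 joins the carbon end of the nitrile oxide to the imine nitrogen, and O3-C2 joins its oxygen end to the imine carbon. C5-N7 drops to a double bond, and N8-C2 drops to a single bond. The vinyl double bond and the chlorine-bearing ring stay as drawn.

The product, `C=C[C:5]1=[N:7][O:3][C@H:2](C)[N:8]1c1ccc(Cl)cc1`, holds a new ring of five atoms and shows no formal charges. In that ring, C5 keeps its vinyl group and N8 keeps its chlorophenyl group, while C2 is now a stereocentre bearing methyl, hydrogen, O3 and N8.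

B3LYP-D3(BJ)/def2-SVP, gas phase, for energies, geometries and harmonic frequencies alike; in this class two molecules meet at the saddle point, and both barriers count from the separated molecules.

The energy that vibrations keep at absolute zero, the zero-point energy, differs between starting point and saddle point: that difference is added.

3.9 kcal/mol in electronic energy, 5.0 kcal/mol with zero-point energy: a correction of +1.1 kcal/mol.

Over 57 counted reactions of the class: a median of +0.8 kcal/mol, +0.5 kcal/mol to +1.4 kcal/mol for four in five.

For a further reaction of the class: its electronic barrier plus 0.8 kcal/mol, margin 0.6 kcal/mol: enough in at least four of five counted reactions.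

This reaction's own sum, 4.7 kcal/mol, misses the computed 5.0 kcal/mol by 0.3 kcal/mol: inside the margin.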